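Let us begin with the bonds that have to be made and broken, and for those you need the reaction in front of you: `C1CC1[N+:4](=[CH2:3])[O-:6].O=C(C(F)(F)F)[CH:8]=[CH2:7]>>O=C(C(F)(F)F)[C@@H:8]1[O:6][N:4](C2CC2)[CH2:3][CH2:7]1`. As drawn, from left to right, this step is a 1,3-dipolar cycloaddition of a nitrone to an alkene.

What has to be made? Two bonds form: C3-C7 joins the two molecules at one end, and O6-C8 joins them at the other. And what has to be broken? Look for a bond that disappears altogether and you find none: no bond breaks in this step. What you do find is two double bonds giving way. C3-N4 drops to a single bond, and C7-C8 drops to a single bond. N4-O6 is drawn single on both sides of the arrow. Its atoms do lose their formal charges, though: in the drawing N4 carries a plus and O6 a minus on the left, and the product carries neither.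

Now, what are the two molecules? On the left stands the nitrone `[CH2:3]=[N+:4]([O-:6])C1CC1`, and its reacting atoms run C3, N4, O6 in a row. C3 is a methylene end with two hydrogens, N4 bears a cyclopropyl group, and O6 is a terminal oxygen with no further substituent. Beside it stands the alkene `[CH2:7]=[CH:8]C(=O)C(F)(F)F`. C7 is a methylene end, again with two hydrogens. C8 carries one hydrogen and the carbonyl carbon of a ketone, and that carbonyl carbon bears a trifluoromethyl group. So you have a ketone directly on a reacting atom, and the trifluoromethyl group one atom further out.

What comes out? The product `O=C([C@H:8]1[CH2:7][CH2:3][N:4](C2CC2)[O:6]1)C(F)(F)F` is a saturated ring of five atoms. Walk round it and you pass O6, N4, C3, C7 and C8, and then you are back at O6. The cyclopropyl group stays on N4. The ketone with its trifluoromethyl group stays on C8, which now has O6 as a neighbour. C3 and C7 end up as two adjacent methylene groups of the ring. C8 is drawn with a defined configuration, and you can count its four different groups: hydrogen, O6, C7 and the ketone carbon.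

And how do the atoms meet on this path? The saddle point here is the endo one, with the ketone's carbonyl group s-cis to the reacting C7-C8 double bond, and there C3, N4, O6, C8 and C7 form a ring of five atoms.

At B3LYP-D3(BJ)/def2-SVP in the gas phase: electronic energies, counted from the complex of the two partners; a bond's progress is the share made of its change in Wiberg bond order between the path's two ends. 9.4 kcal/mol is the barrier, -17.0 kcal/mol the reaction energy. The saddle point has C3-C7 at 2.02 Å (bond order 0.49) and O6-C8 at 2.38 Å (bond order 0.19). The 415 steps of its class, computed alike, have a median of 39% for how far the two forming bonds have come at the saddle point, and eight of ten lie between 30% and 42%; here it is 34% on the mean: this step lies inside that span. Up to a reaction energy of -20.9 kcal/mol, their median, these steps make up the more downhill half, with saddle points at a median of 37%; the other half at 41%: in this class the bonds have come less far at the saddle points of the more downhill steps; this step is of the less downhill half. Three classes computed alike, in the order of their median reaction energies, each with that median and with the median of how far the bonds have come at its saddle points: a 1,3-dipolar cycloaddition of a nitrile ylide to an alkene, 166 steps: -61.9 kcal/mol, 23%; this step's class, 415 steps: -20.9 kcal/mol, 39%; a loss of dinitrogen from a 2,5-disubstituted tetrazole to a nitrile imine, 74 steps: +20.4 kcal/mol, 68%. A next step of this step's class has 9 points to allow for around the class's median: eight of ten or more of its steps keep within that; less far the more downhill that next step is. At the more reliable ωB97M-V/def2-TZVP the median reaction energy for the 1,3-dipolar cycloaddition of a nitrile ylide to an alkene would be about -70 kcal/mol in place of -61.9 kcal/mol.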